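The question is how high the barrier of the step `C/[N:7]=[C:1](\C)[O:6][C:8](=O)c1cccnc1>>C[N:7]([C:1](C)=[O:6])[C:8](=O)c1cccnc1` stands and what its transition state looks like.

The forecaster saw the two structures, the bonds that change, the level and the medium, and it saw no number of the calculation. The step drawn here, read from left to right, is a Mumm rearrangement.

The drawing can be read directly. On the left, N7 carries a methyl group and is double-bonded to C1, which carries a second methyl group. O6 links C1 to C8, the carbonyl carbon that bears the pyridine ring. On the right, N7 is bonded to its methyl group, to C1 and to C8, and C1 is double-bonded to O6. N7-C8 forms and O6-C8 breaks in this step, while C1-N7 drops to a single bond and C1-O6 rises to a double bond.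

From these structures the forecaster reasoned that the acyl group would have to travel from O6 to N7 through a tight cyclic arrangement of N7, C1, O6 and C8. The forecaster judged the step to be clearly exothermic because an imide should be more stable than an imidate ester. The pyridine ring on C8 should help the attack of N7 by making that carbonyl a reasonable electrophile. Against this, the forecaster expected a cost from the tight cycle. The forecaster mistakenly thought that the nitrogen lone pair would have to swing out of the imidate plane, though it already lies on the side of O6 and can attack C8 within that plane. The forecaster argued that O6 would be a moderate leaving group only because the new double bond to C1 would take up its charge. From these costs the forecaster inferred a value for the barrier. For the geometry, the forecaster expected N7-C8 and O6-C8 to be of similar length, with the forming bond somewhat shorter than the breaking one. The forecaster concluded that the transition state would be central.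

Now the calculated path. Energies are given in electronic energy at ωB97M-V/def2-TZVP//B3LYP-D3(BJ)/def2-SVP in the gas phase, unless something else is named, and a barrier is counted from the reactant at its lowest located minimum. Across the whole step, the calculation gives a -14.3 kcal/mol reaction energy in electronic energy between the separate, relaxed molecules of the two sides at ωB97M-V/def2-TZVP//B3LYP-D3(BJ)/def2-SVP in the gas phase. The climb comes out as a 22.2 kcal/mol barrier in electronic energy above the reactant at its lowest located minimum at ωB97M-V/def2-TZVP//B3LYP-D3(BJ)/def2-SVP in the gas phase. The blind forecast of 28.0 kcal/mol for the barrier in electronic energy above the reactant at its lowest located minimum at ωB97M-V/def2-TZVP//B3LYP-D3(BJ)/def2-SVP in the gas phase lies 5.8 kcal/mol over the calculated value.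

Next comes the geometry, starting with the bond that is lost. The computed path opens with an O6-C8 distance of 1.40 Å at the reactant end of the path. The optimised saddle structure has an O6-C8 distance of 1.74 Å at the transition state. The forecast of 1.95 Å for O6-C8 is 0.21 Å longer than the calculated value.

The bond being made closes the path with an N7-C8 distance of 1.42 Å at the product end of the path. Back at the saddle structure, the atoms stand with an N7-C8 distance of 1.86 Å at the transition state. The forecast of 1.85 Å for N7-C8 is 0.01 Å shorter than the calculated value and counts as a hit. The guess that the forming bond would be shorter than the breaking one at the transition state does not hold.

The electronic side of the step comes next. Charges are IAO charges and bond orders are Wiberg bond orders in the IAO basis, at B3LYP-D3(BJ)/def2-SVP. The nitrogen pairs N7 with a charge of -0.33 e at the reactant end of the path with N7 with a charge of -0.25 e at the transition state. The acyl carbon pairs C8 with a charge of 0.53 e at the reactant end of the path with C8 with a charge of 0.49 e at the transition state.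

Turning to the bonds themselves, the saddle structure has N7-C8 with a bond order of 0.45 and O6-C8 with a bond order of 0.50. Around C1 it has C1-O6 with a bond order of 1.27 and C1-N7 with a bond order of 1.57. N7-C8 has covered 41% of the way to its product bond order. O6-C8 has covered 46% of the way to its product bond order. On average the two forming and breaking bonds stand at 44% of their change in bond order. The same structure has a synchronicity of 0.95 at the transition state. As for the place of the saddle point along the path, the blind forecast that the transition state would be central holds: the saddle point is central.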